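The drawn structures are these: `C=C[C@](C)(CC[C@@]1(C)[C@H](C)CC[C@@]2(C)C(C)=CC(=O)C[C@H]12)[OH:9].CN(C)c1cc[n+:5]([C:2](C)=O)cc1.CC(=O)[O-:7]>>C=C[C@](C)(CC[C@@]1(C)[C@H](C)CC[C@@]2(C)C(C)=CC(=O)C[C@H]12)[O:9][C:2](C)=O.CC(=O)[OH:7].CN(C)c1cc[n:5]cc1`.

The drawing shows an acyl transfer from an acyl pyridinium ion to an alcohol, with a carboxylate taking the proton.

What do the structures show? The substrate has a tertiary hydroxyl group, O9-H9, on a carbon that also bears a methyl group, a vinyl group and a chain. The chain runs to two fused six-membered rings, one of which holds a ketone. The acetyl dimethylaminopyridinium carries its acetyl group on the ring nitrogen N5 through C2-N5, and its dimethylamino group stands opposite N5. The acetate has its negative charge on O7. On the right of the arrow, O9-C2 and H9-O7 are new bonds, while C2-N5 and O9-H9 are lost. The substrate has become an acetate ester, O7 belongs to acetic acid, and the pyridine is neutral.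

What should the barrier and the stretched bonds look like? The forecaster was shown the structures, the bonds that change, the method and the questions, and no number.

The forecaster reasoned that reorganizing a tightly bound ion pair would make up much of the barrier. It argued that the substituents on the carbinol carbon would hinder the approach of O9 to C2. Against this, it judged that C2 would be very electrophilic. It expected acetate to be an extremely strong base in the gas phase. It also expected charge neutralization to hold the barrier down.

The forecaster reasoned that the substrate would be a poor nucleophile until substantially deprotonated. It expected proton transfer to keep pace with bond formation or to outrun it. It therefore expected O9-H9 to be clearly stretched at the transition state. The forecaster expected O9-C2 to be well developed yet long there. It reasoned that C2 would be only partly pyramidalized and that the oxygen could not approach closely.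

What lies behind the numbers that come next? The origin of geometries and energies is a neural network potential, OrbMol v2. The potential approximates ωB97M-V/def2-TZVPD. Every electronic energy includes a correction from a small network trained on like steps at the potential's target DFT level. The measure is gas-phase electronic energy, from the path's first minimum; in that minimum the molecules lie together as a single complex. The Wiberg bond orders are those of GFN2-xTB.

How long is the new carbon-oxygen bond? The calculation places O9-C2 at 1.89 Å at the transition state. The forecast of 1.72 Å for O9-C2 came out 0.17 Å too short. Set beside it stands O9-C2 at 1.35 Å at the path's product end.

And the hydroxyl bond? The substrate's oxygen shows O9-H9 measuring 1.00 Å in the path's first minimum and O9-H9 at 1.29 Å in the transition structure. The forecast of 1.17 Å for O9-H9 ended up 0.12 Å too short.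

What of the other two bonds? At the acetate oxygen, the calculation shows H9-O7 at 1.14 Å in the transition state and H9-O7 at 0.98 Å at the product end of the path. The acetyl carbon and the ring nitrogen stand with a C2-N5 distance of 1.46 Å at the path's start and C2-N5 at 1.54 Å at the saddle point.

How far has each bond changed at the transition state? The two bonds at C2 carry a bond order of 0.40 for O9-C2 and a bond order of 0.80 for C2-N5. The two bonds at H9 carry a bond order of 0.32 for O9-H9 and a bond order of 0.51 for H9-O7.

How do the two sides compare in energy? The calculation arrives at a reaction energy of -16.2 kcal/mol between the minima at either end, the products lying together as one complex.

How high is the climb? The step shows a barrier of 13.4 kcal/mol. The blind forecast of 12.0 kcal/mol for the barrier proved 1.4 kcal/mol too low. One arrangement and conformer of the partners was followed, and a lower one is not ruled out. Zero-point energy is missing from the electronic energies, and a hydrogen moves in this step. The path ends with the pyridine off the carbon, and a shallow adduct in between cannot be ruled out at the reference level.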